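As drawn, `CC(=O)[C:3](C)=[N+:2]=[N-:9].[CH2:8]=[S:4]>>CC(=O)[C@:3]1(C)[N:2]=[N:9][CH2:8][S:4]1` places an acetyl group and a methyl group on C3, the carbon of the diazo unit; C3 is bonded to N2, and N9 stands at the end of that unit. The carbonyl carbon of the acetyl group sits directly next to C3. On the other side, S4 is bonded to C8 alone, and C8 carries two hydrogens. As drawn, from left to right, this step is a 1,3-dipolar cycloaddition of a diazo compound to a thiocarbonyl group. Partner A is `CC(=O)[C:3](C)=[N+:2]=[N-:9]`, which bears N2, C3 and N9, and partner B is `[CH2:8]=[S:4]`, which bears S4 and C8.

Two bonds form: C3-S4 and N9-C8. C3-N2 and S4-C8 each drop to a single bond. The product is a ring of five atoms, in the order C3, N2, N9, C8, S4, and its C3 bears the acetyl group, the methyl group, N2 and S4. The drawing leaves several questions open. How far has each new bond come at the transition state? What does it cost to bend each partner into shape? Which partner gives electrons?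

At the transition state the reacting atoms form a ring of five atoms. The optimised structure has a single imaginary frequency of 322i cm-1 and 2.48 Å for C3-S4 and 2.14 Å for N9-C8 at the transition state. Turning to bond orders, by bond order is meant the Wiberg bond order in the IAO basis, by charge the IAO charge. The new bonds stand at a C3-S4 bond order of 0.30 at the transition state and an N9-C8 bond order of 0.37. Among the bonds already present, the calculation has a C3-N2 bond order of 1.28, an S4-C8 bond order of 1.57 and an N2-N9 bond order of 2.28. Which of C3-S4 and N9-C8 has come further? C3-S4 stands at 33% of its change in bond order, and N9-C8 stands at 37% of its change in bond order. On this measure, at the transition state, N9-C8 and C3-S4 are about equally far along. Where on the path does this point lie? The two forming bonds have made 35% of their change in bond order on average at the transition state; this is an early transition state.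

How high is the barrier? Energies are given in electronic energy at B3LYP-D3(BJ)/def2-SVP in the gas phase and a barrier is counted from the separated molecules, unless something else is named. The step has a 0.2 kcal/mol barrier at B3LYP-D3(BJ)/def2-SVP in the gas phase, in electronic energy, above the separated molecules. The partners also form a complex on the way in, and from there the calculation has a 6.7 kcal/mol barrier at B3LYP-D3(BJ)/def2-SVP in the gas phase, in electronic energy, above the complex of the two partners. Counted from the complex of the two partners the barrier in electronic energy at B3LYP-D3(BJ)/def2-SVP in the gas phase is 6.5 kcal/mol higher than counted from the separated molecules. Keep basis-set superposition in mind: with a double-zeta basis, partners that sit close use each other's basis functions, so the complex and the saddle point both come out a few kcal/mol too low relative to the separated molecules.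

What does the bending of each partner cost? The electronic distortion energy of partner B at B3LYP-D3(BJ)/def2-SVP in the gas phase, 3.7 kcal/mol, is smaller than that of partner A, 17.4 kcal/mol. Against this stands an electronic interaction energy of -20.8 kcal/mol between the two distorted partners at the transition state at B3LYP-D3(BJ)/def2-SVP in the gas phase. As for the direction of electron flow, partner A has given up 0.16 e of charge at the transition state, and partner B has taken up 0.16 e of charge at the transition state. The frontier orbitals speak to the same question: the gap from the HOMO of partner A to the LUMO of partner B at B3LYP-D3(BJ)/def2-SVP, 3.8 eV, is smaller than the gap from the HOMO of partner B to the LUMO of partner A at B3LYP-D3(BJ)/def2-SVP, 4.5 eV.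

Does the height of the barrier depend on the functional and basis set? The barrier in electronic energy above the separated molecules in the gas phase, always with the saddle point and the minima on both sides as optimised at B3LYP-D3(BJ)/def2-SVP, comes to 0.2 kcal/mol at B3LYP-D3(BJ)/def2-SVP, 7.2 kcal/mol at B3LYP/6-31G(d), 3.3 kcal/mol at M06-2X/def2-TZVP and 3.9 kcal/mol at ωB97X-D/6-311+G(d,p).

Where does the step end? The path finishes at a C3-S4 distance of 1.86 Å at the product end of the path and an N9-C8 distance of 1.47 Å. Between the two sides the calculation has a -28.8 kcal/mol reaction energy at B3LYP-D3(BJ)/def2-SVP in the gas phase, in electronic energy, between the separate, relaxed molecules of the two sides.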